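`[H]/[N:4]=[NH+:5]\[C-:1](C)O.C[CH3:9]`

Which bonds have to be made and broken here: C1-C9, N4-H9 and C9-H9? You read them off the reaction as drawn: `[H]/[N:4]=[NH+:5]\[C-:1](C)O.C[CH3:9]>>C[C:1](O)([NH:5][NH2:4])[CH2:9]C`. In this step a carbon-carbon bond forms, a hydrogen-nitrogen bond forms, a carbon-hydrogen bond breaks and a nitrogen-nitrogen double bond becomes a single bond; the steps of its class, steps that start from two molecules, taken from a public data set and computed anew, all share this pattern of bonds between the same elements. The sorting looks at the changing bonds and at which of them share an atom, at nothing beyond in the molecules; the members hold up to 9 non-hydrogen atoms.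

What are the two molecules? One partner is ethane, and its C9 is a plain carbon carrying a methyl group and three hydrogens, H9 among them. The other partner is built on a short chain of three heavy atoms, C1, N5 and N4. C1 bears a methyl group and a hydroxyl group and is bonded to N5. You find a formal negative charge on C1 and a formal positive charge on N5, and the molecule as a whole is neutral. N5 holds one hydrogen and a double bond to N4, and N4 holds one hydrogen of its own. Where does each atom of ethane end up? C9 joins the carbon: C1-C9 forms. H9 goes to the outer nitrogen: C9-H9 breaks and N4-H9 forms, in the same step. In the product, `C[CH2:9][C:1](C)(O)[NH:5][NH2:4]`, C1 is an uncharged carbon that bears an ethyl group through C9, N5 has one hydrogen, N4 has two, and both formal charges are gone.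

Barriers from the separated molecules, in electronic energy, in the gas phase, on geometries optimised at B3LYP-D3(BJ)/def2-SVP. Between B3LYP-D3(BJ)/def2-SVP and ωB97M-V/def2-TZVP this step's barrier moves by +4.0 kcal/mol: from 31.1 kcal/mol to 35.1 kcal/mol. The 44 steps of its class computed alike show +2.3 kcal/mol in the median for that change, eight of ten between +0.8 kcal/mol and +4.4 kcal/mol: this step lies inside that span. The barrier at ωB97M-V/def2-TZVP of a next step computed alike is estimated by its barrier at B3LYP-D3(BJ)/def2-SVP with the class's median added, give or take 2.1 kcal/mol: of the steps counted, eight of ten or more bear that out. With nothing added this step's barriers at B3LYP-D3(BJ)/def2-SVP and at ωB97M-V/def2-TZVP lie 4.0 kcal/mol apart; with the median added the sum reads 33.4 kcal/mol and misses by 1.7 kcal/mol: within the allowance. This step belongs to the 44 steps counted.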